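The bonds that have to be made and broken are read from the labelled reaction `C/[CH:8]=[C:9](/C)[O:5][B:3](C)C.C[CH:6]=[O:7]>>C[C@@H:8]([C:9](C)=[O:5])[C@H:6](C)[O:7][B:3](C)C`. The step drawn here, read from left to right, is an aldol addition of a boron enolate to an aldehyde over a ring of six in which boron passes from the enolate's oxygen to the aldehyde's. On the product side, C8-C6 and B3-O7 are new, and O5-B3 is gone. The left side holds two molecules. The enolate has a double bond between C8 and C9; C8 carries a hydrogen and a methyl group, and C9 carries a methyl group and O5. O5 is bonded to B3, which bears two methyl groups. As drawn, the methyl group on C8 and O5 stand on the same side of that double bond. The second molecule is acetaldehyde, in which C6 carries a hydrogen and a methyl group and is double-bonded to O7. The right side holds a single molecule, a ketone with a boron-bearing oxygen in its chain. C9-O5 rises to a double bond, while C8-C9 and O7-C6 each drop to a single bond. In the product, C9 is the ketone carbon and bears a methyl group. C8 carries a hydrogen and a methyl group, and C6 carries a hydrogen, a methyl group and O7. C8 and C6 are stereocentres, each drawn with a defined configuration. The geometries come from B3LYP-D3(BJ)/def2-SVP and stay the same at both levels; by reaction energy is meant the difference between the separate, relaxed molecules of the two sides; the energies are electronic, in the gas phase. From B3LYP/def2-SVP to B3LYP-D3(BJ)/def2-SVP this step's reaction energy goes from -21.0 kcal/mol to -27.4 kcal/mol; that is a shift of -6.4 kcal/mol. For this class (54 counted steps), the shift has a median of -5.6 kcal/mol, eight of ten from -7.0 kcal/mol to -2.9 kcal/mol; among those counted, this step lies inside that span. Given a further step of the class, the class's rule gives its reaction energy at B3LYP-D3(BJ)/def2-SVP as the one at B3LYP/def2-SVP less 5.6 kcal/mol, with a margin of 2.7 kcal/mol, as far as that span reaches from the median; such a margin covers the move from one level to the other and says nothing of the error left at the second. For this step the rule yields -21.0 kcal/mol less 5.6 kcal/mol, that is -26.6 kcal/mol; at B3LYP-D3(BJ)/def2-SVP the calculation gives -27.4 kcal/mol, 0.8 kcal/mol away, inside the margin.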